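`C[C@]12C[C@H]1[O:4][CH2:6]2`

A methylene carbon, C6, stands between the oxygen O4 and a quaternary carbon bearing a methyl group in the reaction as drawn, `C[C@]12C[C@H]1[O:4][CH2:6]2>>C[C@]12C[C@H]1[O+:4]=[C-:6]2.[H][H]`. A class here gathers steps in which the same bonds change; in this step a hydrogen-hydrogen bond forms, two carbon-hydrogen bonds break and a carbon-oxygen single bond becomes a double bond; its fellow members are steps that start from one molecule, from two public data sets, recomputed here. Of a structure only the changing bonds, and which of them have an atom in common, decide on membership; 8 non-hydrogen atoms is the largest member's size. The reactant `C[C@@]12[CH2:6][O:4][C@@H]1C2` is a neutral bicyclic ether of six non-hydrogen atoms: five of them make up two fused rings, and the methyl carbon stands outside these. The quaternary carbon has four carbon neighbours: C6, the methyl carbon, a methine carbon and a ring methylene carbon. The quaternary and methine carbons are the shared atoms of a three-membered all-carbon ring, closed by that ring methylene carbon, and of a four-membered ring that runs through O4 and C6. O4 bears no hydrogen and has two carbon neighbours, C6 and the methine carbon. C6 bears the two hydrogens H6a and H6b. In the step, C6-H6a and C6-H6b break, H6a-H6b forms, and O4-C6 rises to a double bond. At the saddle point, three of the four named atoms form a ring and the remaining labelled atom lies outside it. The new molecule `C[C@@]12[C-:6]=[O+:4][C@@H]1C2` carries a formal positive charge on O4 and a formal negative charge on C6, which now bears no hydrogen; H6a and H6b end as dihydrogen, `[H][H]`. Measured from the minimum at the reactant end of the path, the two barriers share one level, B3LYP-D3(BJ)/def2-SVP, which also gave geometries and harmonic frequencies; the gas counts as ideal, 1 atm, 298.15 K; in this class one molecule passes through the saddle point. To the electronic barrier are added the changes in zero-point energy and thermal enthalpy and the entropy term, which is minus the temperature times the change in entropy. This step's barrier goes from 89.3 kcal/mol in electronic energy to 82.1 kcal/mol in free energy: by -7.2 kcal/mol. -0.5 kcal/mol is the entropy term by itself: translation and nearly all rotation of the single molecule carry through to the saddle point unchanged. Over 64 counted steps of the class: a median correction of -6.5 kcal/mol, -7.2 kcal/mol to -6.1 kcal/mol for four in five; this step's correction lies at the lower end of that range. On a further step of the class take 6.5 kcal/mol off the electronic barrier and keep a margin of 0.7 kcal/mol: that held in at least four of five counted steps. Here: 89.3 kcal/mol less 6.5 kcal/mol leaves 82.8 kcal/mol, against 82.1 kcal/mol computed: 0.7 kcal/mol apart, inside the margin.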